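I begin with the drawing: `C[N:8]=[C:1]=Nc1ccc(Cl)cc1.C[C:7](=[O:2])[OH:9]>>C[NH:8]/[C:1](=N/c1ccc(Cl)cc1)[O:2][C:7](C)=[O:9]`. N8 carries a methyl group. C1 stands between N8 and a second nitrogen, and that nitrogen carries a benzene ring with a chlorine on it. C7 carries a methyl group too, and it holds O2 by a double bond and O9 by a single bond. H9 sits on O9.

The step drawn here, read from left to right, is an addition of a carboxylic acid to a carbodiimide over a ring of six, giving the O-acylisourea.

Partner A is `C[N:8]=[C:1]=Nc1ccc(Cl)cc1`, which bears C1 and N8, and partner B is `C[C:7](=[O:2])[OH:9]`, which bears O2, H9, C7 and O9. Now I list what has to change. N8-H9 forms. C1-O2 forms. O9-H9 breaks. N8-C1 drops to a single bond. O2-C7 drops to a single bond. C7-O9 rises to a double bond. That leaves me with questions. How long are the forming and breaking bonds at the saddle point? How far has each one come? How high is the climb, and what does it cost to bend each partner?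

I go to the saddle point. The optimised structure has lengths of 1.21 Å for N8-H9 and 2.08 Å for C1-O2 and 1.28 Å for O9-H9 at the transition state. Next, how far has each bond come? For this, by bond order is meant the Wiberg bond order in the IAO basis, by charge the IAO charge, at B3LYP-D3(BJ)/def2-SVP. I take the hydrogen transfer. N8-H9 has made 54% of its change in bond order at the transition state, and O9-H9 has made 55% of its change in bond order. Along the path O9-H9 and N8-H9 change together. I turn to the carbon-oxygen bond that closes. Here C1-O2 has made 26% of its change in bond order at the transition state. Where does that place the saddle point? On average the three forming and breaking bonds stand at 45% of their change in bond order, and this is a central transition state. Is there a second stage on the way? The path has a single stage.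

Now the height. Here the level is PBE0-D3(BJ)/def2-SVP//B3LYP-D3(BJ)/def2-SVP in the gas phase, energies are told in electronic energy and a barrier is measured from the complex of the two partners, save where something else is named. The climb comes out as a 14.0 kcal/mol barrier at PBE0-D3(BJ)/def2-SVP//B3LYP-D3(BJ)/def2-SVP in the gas phase, in electronic energy, above the complex of the two partners. What does it cost to bend each partner into that shape? The electronic distortion energy of partner A at B3LYP-D3(BJ)/def2-SVP in the gas phase, 17.0 kcal/mol, is smaller than that of partner B, 33.0 kcal/mol. Against this stands an electronic interaction energy of -48.1 kcal/mol between the two distorted partners at the transition state at B3LYP-D3(BJ)/def2-SVP in the gas phase. Where does the step end? It ends with a reaction energy of -12.3 kcal/mol at PBE0-D3(BJ)/def2-SVP//B3LYP-D3(BJ)/def2-SVP in the gas phase, in electronic energy, between the minima at the two ends of the path.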